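`CC[C@@H:1]([CH2:9]C(F)F)[O:5][C:8](SC)=[S:2]`

At C1 sit an ethyl group and O5; on the neighbouring carbon, C9, sit a difluoromethyl group and H9; O5 is joined to C8, which carries a methylthio group and the thiocarbonyl sulfur S2: `CC[C@@H:1]([CH2:9]C(F)F)[O:5][C:8](SC)=[S:2]>>CC/[CH:1]=[CH:9]/C(F)F.CS[C:8](=[O:5])[SH:2]`.

The step drawn here, read from left to right, is a Chugaev elimination.

The left side is one molecule, an ester of dithiocarbonic acid with a five-carbon chain on O5, and C1 is its stereocentre. The right side is two molecules. One is the alkene, with that same chain, the ethyl group on C1 and the difluoromethyl group on C9, drawn trans across the new double bond. The other is the sulfur fragment: C8 with its methylthio group, O5 and S2, with a thiol at S2. The H9-S2 bond is new, and H9 passes from C9 to S2, the H9-C9 bond being gone on the product side. C1-O5 breaks as well. C9-C1 rises to a double bond, O5-C8 rises to a double bond, and C8-S2 drops to a single bond. The atoms H9, C9, C1, O5, C8 and S2 make up the six-membered ring of the transition state.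

The two levels differ in how the energy is computed, not in the structures: the geometries are those of B3LYP-D3(BJ)/def2-SVP; a reaction energy is the difference between the separate, relaxed molecules of the two sides; all energies are electronic energies in the gas phase. From M06-2X/def2-TZVP to ωB97M-V/def2-TZVP this step's reaction energy goes from 14.3 kcal/mol to 13.4 kcal/mol: a shift of -0.9 kcal/mol. Over 224 counted steps of this class, the shift has its median at -0.8 kcal/mol; -1.3 kcal/mol to -0.3 kcal/mol holds eight of ten; this step, one of those counted, lies inside that span. On a further step of the class, the class's rule gives that step's reaction energy at ωB97M-V/def2-TZVP as the one at M06-2X/def2-TZVP less 0.8 kcal/mol; 0.5 kcal/mol is the margin, that span's farthest reach from its median; the margin is on the shift between the two levels alone, not on how accurate either level is; in this class the margin exceeds half of the median shift (0.5 kcal/mol against 0.8 kcal/mol): eight of ten counted steps shift the same way, by anything from -1.3 kcal/mol to -0.3 kcal/mol, so the rule gives the direction rather than the size. For this step the rule yields 14.3 kcal/mol less 0.8 kcal/mol, that is 13.5 kcal/mol; the calculation at ωB97M-V/def2-TZVP has 13.4 kcal/mol; the two values lie 0.1 kcal/mol apart, inside the margin; taken over unchanged, the value at M06-2X/def2-TZVP would lie 0.9 kcal/mol from the one at ωB97M-V/def2-TZVP.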